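The bonds to be made and broken carry their atom labels in the drawing: `C=[C:7](O)[NH:1][CH:4](N)[NH2:6]>>[H]/[N:1]=[CH:4]/N.C=[C:7](O)[NH2:6]`. In this step a carbon-nitrogen bond forms, two carbon-nitrogen bonds break and a carbon-nitrogen single bond becomes a double bond; the steps of its class, steps that start from one molecule, taken from a public data set and computed anew, all share this pattern of bonds between the same elements. Of a structure only the changing bonds, and which of them have an atom in common, decide on membership; 10 non-hydrogen atoms is the largest member's size.

The starting material is one open-chain molecule, with C7 and C4 joined through N1. C7 is an alkene carbon: it carries a methylene end through a double bond, a hydroxyl group and N1. N1 bears one hydrogen and bridges C7 and C4. C4 is a saturated carbon with one hydrogen and three nitrogens: N1, an unlabelled amino group and N6, which is a second amino group with two hydrogens. The step takes N6 off C4 and puts it on C7, and it takes C7 off N1, cutting the chain in two. C7-N6 forms. N1-C7 breaks. C4-N6 breaks. C4-N1 rises to a double bond. At the saddle point the reacting atoms C7, N1, C4 and N6 form a ring of four atoms. Two molecules come out of the step. One is formamidine, in which N1 is the imine nitrogen, joined to C4 by the new double bond. In the other, C7 now bears N6 as its amino group, on the same carbon as the hydroxyl group.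

Geometries from B3LYP-D3(BJ)/def2-SVP; on them electronic energies in the gas phase, barriers from the minimum at the reactant end of the path. Between B3LYP-D3(BJ)/def2-SVP and ωB97M-V/def2-TZVP this step's barrier moves by -2.8 kcal/mol: from 73.1 kcal/mol to 70.3 kcal/mol. In its class, 162 steps computed alike, the same change comes to +0.1 kcal/mol in the median and to between -2.4 kcal/mol and +4.5 kcal/mol in eight of ten: this step lies under the lower end of that span. Between B3LYP-D3(BJ)/def2-SVP and ωB97M-V/def2-TZVP the class's median move is small, +0.1 kcal/mol: on a next step of this class computed alike it is the allowance that counts: 4.4 kcal/mol around the barrier at B3LYP-D3(BJ)/def2-SVP with the median added, as in eight of ten or more of these steps. This step's own barriers, 73.1 kcal/mol at B3LYP-D3(BJ)/def2-SVP and 70.3 kcal/mol at ωB97M-V/def2-TZVP, differ by 2.8 kcal/mol; the sum with the median, 73.2 kcal/mol, is 2.9 kcal/mol off, within the allowance; on this step the median added makes the miss larger, not smaller; that allowance is the span's longer side from the median: a step can lie beyond the end nearer the median and within the allowance. This step is itself among the 162 steps counted.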